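`CS(=O)(=O)[N:5]=[N+:9]=[N-:1].CO[CH:6]=[CH2:2]`

Start with the ring and believe only what can be counted. At the transition state five reacting atoms form it: N5, N9 and N1 from the three-nitrogen chain of one partner, C6 and C2 from the double bond of the other. The reaction as drawn is `CS(=O)(=O)[N:5]=[N+:9]=[N-:1].CO[CH:6]=[CH2:2]>>CO[C@@H:6]1[N:5](S(C)(=O)=O)[N:9]=[N:1][CH2:2]1`. The step drawn here, read from left to right, is a 1,3-dipolar cycloaddition of an azide to an alkene.

Check the drawing atom by atom. N5 carries the methanesulfonyl group and is doubly bonded to N9, which bears the formal positive charge; N1, at the other end of the chain, bears the formal negative charge. C6 carries the methoxy group, and C2 is the methylene end of the double bond. On the right of the arrow N5 is joined to C6 and N1 to C2, so the chain and the two carbons close a ring of five atoms, with no formal charge left on it. N5-C6 is a new bond, and N1-C2 is a new bond: two bonds form. N5-N9 drops to a single bond, and C6-C2 drops to a single bond. Every atom of both partners stands in the product, and the double bond in that ring lies between N9 and N1.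

That much the structures settle. Distances, energies and the timing of the two new bonds belong to the calculation. Unless something else is named, barriers are counted from the complex of the two partners and given in electronic energy, in the gas phase, at B3LYP-D3(BJ)/def2-SVP. The bond orders are of Wiberg's kind, in the IAO basis.

What separates N5 from C6, and N1 from C2, at the start of the stretch in which those bonds change? At 1% of the stretch of the path in which the bonds change, the electronic energy at B3LYP-D3(BJ)/def2-SVP in the gas phase is 9.5 kcal/mol above the complex of the two partners, with N5-C6 at 2.65 Å (bond order 0.04), N1-C2 at 2.62 Å (0.07).

How high does the path go? The calculation gives a 14.8 kcal/mol barrier at B3LYP-D3(BJ)/def2-SVP in the gas phase, in electronic energy, above the complex of the two partners. Beside it stands a 19.1 kcal/mol barrier at ωB97M-V/def2-TZVP//B3LYP-D3(BJ)/def2-SVP in the gas phase, in electronic energy, above the complex of the two partners.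

Where on the stretch does that summit stand? The transition state lies at 35% of the stretch of the path in which the bonds change. Is that early or late, with the two forming bonds as the yardstick? Early or late is judged here by the bond orders: on average the two forming bonds have come 31% of their way at the transition state (early under 40%, late over 60%), which makes it early; the place on the way, in per cent of the stretch, is a second measure. Which of N5-C6 and N1-C2 has gone further at that point? At the transition state, N1-C2 is further along than N5-C6.

The path runs in one stage. Do N5-C6 and N1-C2 change together, or one after the other? Along the path N5-C6 lags behind N1-C2. At what place on the stretch is each of them half changed? N5-C6 is half changed at 68% of the stretch of the path in which the bonds change, and N1-C2 is half changed at 40% of that stretch.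

What stands between N5 and C6, and between N1 and C2, near the close of the stretch? At 99% of the stretch of the path in which the bonds change, the electronic energy at B3LYP-D3(BJ)/def2-SVP in the gas phase is 11.0 kcal/mol below the complex of the two partners, with N5-C6 at 1.59 Å (bond order 0.84), N1-C2 at 1.48 Å (1.00). At 99% of that stretch the path is not yet at its end: the energy there lies 10.6 kcal/mol above the minimum at the product end of the path. The step comes to a reaction energy of -21.6 kcal/mol at B3LYP-D3(BJ)/def2-SVP in the gas phase, in electronic energy, between the minima at the two ends of the path.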